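What happens when these two molecules meet in `CN(C)C(=O)[CH:4]=[N+:8]=[N-:7].COC(=O)C[C:1]#[CH:6]>>COC(=O)C[C:1]1=[CH:6][N:7]=[N:8][C@@H:4]1C(=O)N(C)C`: how high is the barrier, and what does the transition state look like?

A forecaster was given this step blind, so let us begin with what it could see and what it could not. It could see the structures, the bonds that change, the level, the medium and what was being asked. It could see no number of the calculation: no energy, no length, no bond order.

Now look at the drawing with the same eyes. As drawn, from left to right, this step is a 1,3-dipolar cycloaddition of a diazo compound to an alkyne. Partner A is `CN(C)C(=O)[CH:4]=[N+:8]=[N-:7]`, which bears C4, N7 and N8, and partner B is `[CH:6]#[C:1]CC(=O)OC`, which bears C1 and C6. Read along partner A: C4 carries the dimethylamide group and one hydrogen, and it is joined to N8, which is joined to the end nitrogen N7. In partner B the triple bond runs from C1 to C6. C6 is the terminal carbon with its hydrogen, and C1 carries a methylene group bonded to the methyl ester group. The two bonds that form are C4-C1 and N7-C6, and a five-membered ring closes through C1, C6, N7, N8 and C4. In the product C1 and C6 are joined by a double bond, N7 and N8 as well, and C4-N8 drops to a single bond.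

From these structures the forecaster reasoned toward a barrier. It reasoned that the amide group would draw electron density from C4 and lower the filled frontier orbital of the dipole. It judged the alkyne to be essentially unactivated, with a saturated carbon between the ester and the triple bond. The forecaster concluded that the orbital match would be mediocre and that the barrier should be comparatively high. It expected a small added cost from C4 attaching to the internal carbon C1. The barrier should then sit near the middle of the range for additions of this kind.

Next came the two new bonds. The forecaster argued that C4 would be the nucleophilic end of the dipole and that C1 would be the slightly more electron-poor site. It concluded that C4-C1 should be the more advanced bond and that N7-C6 should be clearly longer. Both should still stand distant from their final lengths, with the triple bond only modestly bent and the dipole only mildly distorted. The forecaster concluded that the transition state should be early.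

Now leave the forecast and take the calculation, one thing at a time. The setting, unless another is named: electronic energy, ωB97M-V/def2-TZVP//B3LYP-D3(BJ)/def2-SVP, the gas phase, with a barrier measured from the complex of the two partners. Start with the whole step, which carries a -47.7 kcal/mol reaction energy between the minima at the two ends of the path, in electronic energy at ωB97M-V/def2-TZVP//B3LYP-D3(BJ)/def2-SVP in the gas phase. Next come the distortion of the two partners and what they get back from each other. The electronic distortion energy of partner B at B3LYP-D3(BJ)/def2-SVP in the gas phase, 10.8 kcal/mol, is smaller than that of partner A, 24.2 kcal/mol. Against that stands an electronic interaction energy of -24.7 kcal/mol between the two distorted partners at the transition state at B3LYP-D3(BJ)/def2-SVP in the gas phase. For the barrier itself, five levels can be set side by side. With the saddle point and the minima on both sides kept as optimised at B3LYP-D3(BJ)/def2-SVP, the barrier in electronic energy above the complex of the two partners in the gas phase comes to 20.3 kcal/mol at B3LYP-D3(BJ)/def2-SVP, 21.9 kcal/mol at B3LYP-D3(BJ)/def2-TZVP, 22.8 kcal/mol at M06-2X/6-311+G(d,p), 24.8 kcal/mol at ωB97X-D/def2-TZVP and 22.8 kcal/mol at ωB97M-V/def2-TZVP. The blind forecast of 21.0 kcal/mol for the barrier in electronic energy above the complex of the two partners at ωB97M-V/def2-TZVP//B3LYP-D3(BJ)/def2-SVP in the gas phase lies 1.8 kcal/mol under the calculated value and counts as a hit.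

Turn now to the geometry of the saddle point, which has a single imaginary frequency of 483i cm-1. Along the path the bonds change in one stage. The optimised structure has C4-C1 at 2.26 Å at the transition state. The forecast of 2.25 Å for C4-C1 is 0.01 Å shorter than the calculated value and counts as a hit. The other new bond stands with N7-C6 at 2.23 Å. The forecast of 2.45 Å for N7-C6 is 0.22 Å longer than the calculated value. The finished ring has C4-C1 at 1.50 Å at the product end of the path and N7-C6 at 1.42 Å.

Look next at the motion across the saddle. C4-C1 makes up 59% of the stretching of the two forming bonds in the imaginary mode, and N7-C6 makes up 41% of the stretching of the two forming bonds in the imaginary mode.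

That leaves the electrons, and one definition comes in here. By bond order is meant the Wiberg bond order in the IAO basis, by charge the IAO charge, at B3LYP-D3(BJ)/def2-SVP. The bond order of C4-C1 at the transition state, 0.29, and that of N7-C6, 0.30, are about the same. Among the bonds of the old framework, the calculation has a C4-N8 bond order of 1.27 at the transition state, a C1-C6 bond order of 2.54 and an N8-N7 bond order of 2.28. How far have the new bonds come? C4-C1 has made 29% of its change in bond order, and N7-C6 has made 26% of its change in bond order. On average the two forming bonds stand at 28% of their change in bond order. On the look of the transition state, the blind forecast that the transition state would be early holds: the transition state is early.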